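I start with what is drawn. The azide is `N#CC[N:9]=[N+:5]=[N-:3]` and the alkene is `CCOC(=O)[CH:1]=[C:7](C)C`. In the azide, N9 carries the cyanomethyl group. N5 stands in the middle of the chain of three nitrogens. N3 stands at the far end and carries no group at all. In the alkene, C1 carries the ethoxycarbonyl group and one hydrogen. C7, at the other end of the double bond, carries two methyl groups and no hydrogen. So neither partner looks the same from its two ends.

Now, what can join to what? N9 and N3 are the two ends of the azide. C1 and C7 are the two ends of the alkene. Each nitrogen end takes one carbon end, so I count two ways and no more.

I write out one of them: `N#CC[N:9]=[N+:5]=[N-:3].CCOC(=O)[CH:1]=[C:7](C)C>>CCOC(=O)[C@H:1]1[N:9](CC#N)[N:5]=[N:3][C:7]1(C)C`. Here N9-C1 forms and N3-C7 forms. The carbon with the ester group lands on the nitrogen with the cyanomethyl group, and the product is `CCOC(=O)[C@H]1N(CC#N)N=NC1(C)C`. I call this the path with the ethoxycarbonyl-bearing carbon at substituted nitrogen.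

The other way is `N#CC[N:9]=[N+:5]=[N-:3].CCOC(=O)[CH:1]=[C:7](C)C>>CCOC(=O)[C@H:1]1[N:3]=[N:5][N:9](CC#N)[C:7]1(C)C`. Here N9-C7 forms and N3-C1 forms. The carbon with the ester group lands on the terminal nitrogen, and the product is `CCOC(=O)[C@H]1N=NN(CC#N)C1(C)C`. In this ring, the carbon with the two methyl groups sits right beside the nitrogen with the cyanomethyl group. I call this the path with the ethoxycarbonyl-bearing carbon at terminal nitrogen.

Either way a ring of five atoms closes. Either way C1-C7 drops to a single bond, and N9-N5 drops to a single bond. The two products hold the same atoms and differ in how the ends are paired.

What would one expect from the drawings alone? The forecaster reasoned that the azide would be the nucleophilic partner. It thought that the ester group would pull electron density out of the double bond. The forecaster argued that this would leave C7 as the electrophilic site. It mistook N3 for the nucleophilic end, which in an azide is the substituted nitrogen, and so expected that N3 would go onto C7. It thought that the two methyl groups on C7 should meet the bare N3 and should stay away from the substituted N9. The forecaster reasoned that both arguments would point one way. The forecaster judged that the path with the ethoxycarbonyl-bearing carbon at substituted nitrogen would have the lower barrier. It guessed a size for the gap between the two barriers as well.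

For the energies, the setting, unless another is named: electronic energy, ωB97M-V/def2-TZVP//B3LYP-D3(BJ)/def2-SVP, the gas phase, with a barrier measured from the separated molecules.

The blind forecast that the ethoxycarbonyl-bearing carbon at substituted nitrogen path would have the lower barrier does not hold: the barrier in electronic energy above the separated molecules at ωB97M-V/def2-TZVP//B3LYP-D3(BJ)/def2-SVP in the gas phase on the ethoxycarbonyl-bearing carbon at substituted nitrogen path, 19.9 kcal/mol, is higher than that on the ethoxycarbonyl-bearing carbon at terminal nitrogen path, 18.1 kcal/mol.

As for the size, the blind forecast of 4.0 kcal/mol for the gap by which the ethoxycarbonyl-bearing carbon at substituted nitrogen path would lie below the other, both barriers taken in electronic energy above the separated molecules at ωB97M-V/def2-TZVP//B3LYP-D3(BJ)/def2-SVP in the gas phase, came out 5.8 kcal/mol too large.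

I write the result down plainly. The barrier in electronic energy above the separated molecules at ωB97M-V/def2-TZVP//B3LYP-D3(BJ)/def2-SVP in the gas phase of the ethoxycarbonyl-bearing carbon at terminal nitrogen path lies 1.8 kcal/mol below that of the ethoxycarbonyl-bearing carbon at substituted nitrogen path. The ethoxycarbonyl-bearing carbon at terminal nitrogen path is favoured over the ethoxycarbonyl-bearing carbon at substituted nitrogen path, of the paths computed.

Next I go to the two transition states. Bond orders are Wiberg bond orders in the IAO basis and charges are IAO charges, at B3LYP-D3(BJ)/def2-SVP. The transition state is early in both paths. In each, the reacting atoms form a ring of five atoms, and the ester carbonyl group is s-cis to the reacting double bond beside it.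

I take the forming bonds path by path. With the ester-bearing carbon at the substituted nitrogen, N9-C1 at the transition state of the ethoxycarbonyl-bearing carbon at substituted nitrogen path, 2.15 Å, is longer than N3-C7, 2.05 Å. Now I turn to the other pairing. N9-C7 at the transition state of the ethoxycarbonyl-bearing carbon at terminal nitrogen path, 2.13 Å, is shorter than N3-C1, 2.19 Å. On progress, at the transition state of the ethoxycarbonyl-bearing carbon at terminal nitrogen path, N3-C1 and N9-C7 are about equally far along.

What do the reacting atoms carry? N9 and N3 stand in both paths, so I set them side by side. The charge on N9 at the transition state of the ethoxycarbonyl-bearing carbon at substituted nitrogen path, -0.19 e, is more positive than that at the transition state of the ethoxycarbonyl-bearing carbon at terminal nitrogen path, -0.22 e. The charge on N3 at the transition state of the ethoxycarbonyl-bearing carbon at substituted nitrogen path, -0.15 e, and that at the transition state of the ethoxycarbonyl-bearing carbon at terminal nitrogen path, -0.13 e, are about the same.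

Now the two carbons. With the ester-bearing carbon at the substituted nitrogen, the transition state has -0.17 e on C1 at the transition state of the ethoxycarbonyl-bearing carbon at substituted nitrogen path and 0.07 e on C7. With the ester-bearing carbon at the terminal nitrogen, it has -0.22 e on C1 at the transition state of the ethoxycarbonyl-bearing carbon at terminal nitrogen path and 0.12 e on C7.

Then I go on to the two rings as finished products. The reaction energy in electronic energy between the separate, relaxed molecules of the two sides at ωB97M-V/def2-TZVP//B3LYP-D3(BJ)/def2-SVP in the gas phase on the ethoxycarbonyl-bearing carbon at substituted nitrogen path, -33.8 kcal/mol, is lower than that on the ethoxycarbonyl-bearing carbon at terminal nitrogen path, -29.0 kcal/mol.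

I look at the same two saddle points once more, with the energy taken from the geometry's own method: the barrier in electronic energy above the separated molecules at B3LYP-D3(BJ)/def2-SVP in the gas phase on the ethoxycarbonyl-bearing carbon at terminal nitrogen path, 12.0 kcal/mol, is lower than that on the ethoxycarbonyl-bearing carbon at substituted nitrogen path, 13.9 kcal/mol.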